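`[CH2:7]=[CH:4][CH:9]=[CH2:5].C/[CH:3]=[CH:6]/[N+](=O)[O-]`

Bonds to make: C7-C3 and C5-C6, in the same step. C7-C4, C9-C5 and C3-C6 each drop to a single bond, and C4-C9 rises to a double bond. The diene end C7 goes to C3, the carbon with the methyl group, and C5 goes to C6, the carbon with the nitro group. The reacting atoms form a ring of six atoms at the transition state, exo in both members.

The nitro compound `C/[CH:3]=[CH:6]/[N+](=O)[O-]` is common to both. The hydrogen member uses the diene `[CH2:7]=[CH:4][CH:9]=[CH2:5]`, the methoxy member the diene `[CH2:7]=[CH:4]/[CH:9]=[CH:5]/OC`. The one difference is the group on C5: hydrogen or methoxy. C5 is itself a reacting atom, one that gains a bond, and the oxygen of the methoxy group sits directly on it. What does that group do to the barrier? And at the transition state, what happens at C5-C6, and what at C7-C3, on the other end of the diene?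

For the energies, the level is ωB97M-V/def2-TZVP//B3LYP-D3(BJ)/def2-SVP in the gas phase and the energies are given in electronic energy, unless something else is named; a barrier is counted from the separated molecules. In the calculation, going from the hydrogen member to the methoxy member lowers the barrier in electronic energy above the separated molecules at ωB97M-V/def2-TZVP//B3LYP-D3(BJ)/def2-SVP in the gas phase by 2.8 kcal/mol, from 17.6 kcal/mol to 14.8 kcal/mol.

Now each transition state, one bond at a time. The group stands on C5. The next bond to ask about is C5-C6. Across the two saddle points, C5-C6 at the transition state of the methoxy member, 2.71 Å, is longer than that bond at the transition state of the hydrogen member, 2.40 Å. Then C7-C3, at the methylene end: C7-C3 at the transition state of the hydrogen member, 2.13 Å, is longer than that bond at the transition state of the methoxy member, 2.01 Å. Inside the methoxy member, C5-C6 at the transition state of the methoxy member, 2.71 Å, is longer than C7-C3, 2.01 Å. Inside the hydrogen member, C7-C3 at the transition state of the hydrogen member, 2.13 Å, is shorter than C5-C6, 2.40 Å.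

For the next question, by bond order is meant the Wiberg bond order in the IAO basis, at B3LYP-D3(BJ)/def2-SVP. How far have the two forming bonds come on average? The mean share of their change in bond order that the two forming bonds have made at the transition state of the hydrogen member, 34%, and that at the transition state of the methoxy member, 31%, are about the same. As for the position on the path, the transition state is early in both members. How evenly do the two forming bonds change? The synchronicity at the transition state of the methoxy member, 0.47, is smaller than that at the transition state of the hydrogen member, 0.80. Which bond is further along in the methoxy member? At the transition state of the methoxy member, C5-C6 is less advanced than C7-C3.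

Where does the step end? In the calculation, the reaction energy in electronic energy between the separate, relaxed molecules of the two sides at ωB97M-V/def2-TZVP//B3LYP-D3(BJ)/def2-SVP in the gas phase for the hydrogen member, -49.2 kcal/mol, is lower than that for the methoxy member, -44.1 kcal/mol. The same pair again, from the geometry calculation: the barrier in electronic energy above the separated molecules at B3LYP-D3(BJ)/def2-SVP in the gas phase for the hydrogen member, 10.9 kcal/mol, is higher than that for the methoxy member, 6.1 kcal/mol.

And the C7-C3 distance at the transition state, does it go along with the barrier?

In this pair the lower barrier in electronic energy above the separated molecules at ωB97M-V/def2-TZVP//B3LYP-D3(BJ)/def2-SVP in the gas phase goes with the shorter C7-C3 distance at the transition state.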